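The forecaster pictured the step as a shift of one carbon from a carbon neighbour to the nitrogen next to it. The drawn structures say as much: in `C=[C:7]([N:6]=[C:9](C)C)[C:4](=C)O` the carbon C4, which bears the hydroxyl group and a methylene end, is joined to C7, and C7 is joined to N6. In `C=[C-:7][N+:6](=[C:9](C)C)[C:4](=C)O` the bond C4-C7 is broken and the new bond C4-N6 has formed. C7 then carries a formal negative charge and N6 a formal positive one.

What would such a passage look like on the way? The forecaster pictured a bridged arrangement in which C4 would be partly bonded to C7 and to N6 at once.

How costly should it be? The forecaster reasoned that nothing in the reactant would pull C4 toward the nitrogen. It reasoned that the charge-separated product would find scant stabilisation in its groups, so the forecaster expected a product of high energy. The barrier was expected to pay for the separation of charge and for the three-centre arrangement as well.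

Where on the path should the saddle point lie? The forecaster inferred a late one, since it thought the product would lie high. It expected the new bond to nitrogen to stand close to a finished single bond, and it expected the old carbon-carbon bond to be stretched a good way.

Now the calculation, beginning with the geometry. The nitrogen contact comes to the question with C4-N6 measuring 1.50 Å at the transition state, set against C4-N6 measuring 1.44 Å at the product end of the path. On this distance, the blind forecast of 1.62 Å for C4-N6 at the transition state was 0.12 Å too long, which counts as a hit.

The departing bond starts with C4-C7 measuring 1.49 Å at the reactant end of the path, and the optimised saddle point has C4-C7 measuring 1.82 Å at the transition state. The forecast of 2.05 Å for C4-C7 was 0.23 Å too long.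

How far have the two bonds come? A convention is needed for that: bond orders are Wiberg bond orders in the IAO basis and charges are IAO charges, at B3LYP-D3(BJ)/def2-SVP. The saddle point shows a C4-N6 bond order of 0.79 at the transition state and a C4-C7 bond order of 0.50. In terms of progress, C4-N6 has made 83% of its change in bond order, while C4-C7 has made 52% of its change in bond order. For the pair, the two forming and breaking bonds have made 67% of their change in bond order on average. As to the position along the path, the blind forecast that the transition state would be late holds: the transition state is late.

What moves in the reactive mode? The saddle point has a single imaginary frequency of 512i cm-1, and of the stretching of the two forming and breaking bonds in the imaginary mode, C4-C7 makes up 95%.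

The energies remain. Their convention: the level is ωB97M-V/def2-TZVP//B3LYP-D3(BJ)/def2-SVP in the gas phase and the energies are given in electronic energy, unless something else is named; a barrier is counted from the minimum at the reactant end of the path. The end point of the path lies at a 57.6 kcal/mol reaction energy in electronic energy between the minima at the two ends of the path at ωB97M-V/def2-TZVP//B3LYP-D3(BJ)/def2-SVP in the gas phase. For the height of the saddle point, with the saddle point and the minima on both sides kept as optimised at B3LYP-D3(BJ)/def2-SVP, the barrier in electronic energy above the minimum at the reactant end of the path in the gas phase comes to 82.1 kcal/mol at B3LYP-D3(BJ)/def2-SVP, 86.4 kcal/mol at M06-2X/def2-TZVP and 89.3 kcal/mol at ωB97M-V/def2-TZVP. Concerning that height, the blind forecast of 52.0 kcal/mol for the barrier in electronic energy above the minimum at the reactant end of the path at ωB97M-V/def2-TZVP//B3LYP-D3(BJ)/def2-SVP in the gas phase was 37.3 kcal/mol too low.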